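How high is the barrier of this step, and how much does that number depend on the level of theory?

Let us begin with the ring of six reacting atoms at the saddle point, and to place those atoms, here is the reaction as drawn: `FC(F)(F)/[CH:8]=[CH:5]/[CH:6]=[CH2:3].c1cc(C[CH:7]=[O:4])ccn1>>FC(F)(F)[C@@H:8]1[CH:5]=[CH:6][CH2:3][C@H:7](Cc2ccncc2)[O:4]1`. Going round that ring you meet C3, C6, C5, C8, O4 and C7. The first four atoms belong to the diene `[CH2:3]=[CH:6]/[CH:5]=[CH:8]/C(F)(F)F`, with the trifluoromethyl group on C8. The last two are the carbon and oxygen of the aldehyde group in `[O:4]=[CH:7]Cc1ccncc1`, where a methylene links C7 to the pyridine ring. As drawn, from left to right, this step is a hetero-Diels-Alder reaction of a diene with a heterodienophile. Two bonds form: C3-C7 forms between the methylene end of the diene and the aldehyde carbon, and C8-O4 forms between the carbon bearing the trifluoromethyl group and the aldehyde oxygen. Meanwhile C3-C6 drops to a single bond, C5-C8 drops to a single bond, C6-C5 rises to a double bond, and C7-O4 drops to a single bond. The saddle point of this endo path and the minima on both sides were optimised at B3LYP-D3(BJ)/def2-SVP, and each other level is a single point on those geometries.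

So two questions are open. What does each other level do to the barrier, and what height does each level then give? Here the level is B3LYP-D3(BJ)/def2-SVP in the gas phase, energies are told in electronic energy and a barrier is measured from the separated molecules, save where something else is named.

Take the shifts one at a time. Begin with the level that keeps the same functional and takes a new basis set: in electronic energy in the gas phase, the change from B3LYP-D3(BJ)/def2-SVP to B3LYP-D3(BJ)/def2-TZVP//B3LYP-D3(BJ)/def2-SVP raises the barrier, counted from the separated molecules, by 5.7 kcal/mol. Now keep the basis set of the geometry's level and take another functional: in electronic energy in the gas phase, the change from B3LYP-D3(BJ)/def2-SVP to PBE0-D3(BJ)/def2-SVP//B3LYP-D3(BJ)/def2-SVP lowers the barrier, counted from the separated molecules, by 1.7 kcal/mol. Two levels remain, each with another functional and another basis set. For the one named M06-2X, in electronic energy in the gas phase, the change from B3LYP-D3(BJ)/def2-SVP to M06-2X/6-311+G(d,p)//B3LYP-D3(BJ)/def2-SVP raises the barrier, counted from the separated molecules, by 5.4 kcal/mol. For the last one, in electronic energy in the gas phase, the change from B3LYP-D3(BJ)/def2-SVP to ωB97M-V/def2-TZVP//B3LYP-D3(BJ)/def2-SVP raises the barrier, counted from the separated molecules, by 7.0 kcal/mol.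

Now the heights, in the same order, starting from the geometry's own level, where the calculation has a barrier of 17.8 kcal/mol at B3LYP-D3(BJ)/def2-SVP in the gas phase, in electronic energy, above the separated molecules. With the new basis set comes a barrier of 23.5 kcal/mol at B3LYP-D3(BJ)/def2-TZVP//B3LYP-D3(BJ)/def2-SVP in the gas phase, in electronic energy, above the separated molecules. The next entry is a barrier of 16.1 kcal/mol at PBE0-D3(BJ)/def2-SVP//B3LYP-D3(BJ)/def2-SVP in the gas phase, in electronic energy, above the separated molecules. Then stands a barrier of 23.2 kcal/mol at M06-2X/6-311+G(d,p)//B3LYP-D3(BJ)/def2-SVP in the gas phase, in electronic energy, above the separated molecules. The series closes with a barrier of 24.8 kcal/mol at ωB97M-V/def2-TZVP//B3LYP-D3(BJ)/def2-SVP in the gas phase, in electronic energy, above the separated molecules.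

You may also ask what each level says of the whole step, from the two molecules to the ring product. The geometry's own level assigns it a reaction energy of -28.7 kcal/mol at B3LYP-D3(BJ)/def2-SVP in the gas phase, in electronic energy, between the separate, relaxed molecules of the two sides. With the new basis set there is a reaction energy of -20.8 kcal/mol at B3LYP-D3(BJ)/def2-TZVP//B3LYP-D3(BJ)/def2-SVP in the gas phase, in electronic energy, between the separate, relaxed molecules of the two sides. Next stands a reaction energy of -37.2 kcal/mol at PBE0-D3(BJ)/def2-SVP//B3LYP-D3(BJ)/def2-SVP in the gas phase, in electronic energy, between the separate, relaxed molecules of the two sides. Then comes a reaction energy of -30.8 kcal/mol at M06-2X/6-311+G(d,p)//B3LYP-D3(BJ)/def2-SVP in the gas phase, in electronic energy, between the separate, relaxed molecules of the two sides. The remaining entry is a reaction energy of -29.6 kcal/mol at ωB97M-V/def2-TZVP//B3LYP-D3(BJ)/def2-SVP in the gas phase, in electronic energy, between the separate, relaxed molecules of the two sides.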